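Notes to self on this one step: `C[C:6](C)=[NH:4].C=[CH:3][CH:2](N)[OH:1]>>N[CH:2]=[O:1].C=[CH:3][C:6](C)(C)[NH2:4]`.

The forecaster pictured a fragmentation with group transfer on seeing these structures: the vinyl group would move from C2 over to C6, and H1 would move from O1 to N4. Who is who: partner A is `C=[CH:3][CH:2](N)[OH:1]`, which bears O1, C2, C3 and H1, and partner B is `C[C:6](C)=[NH:4]`, which bears N4 and C6.

Reading the drawing: C2 carries the hydroxyl oxygen O1, an amino group and the vinyl carbon C3. C6 carries two methyl groups and is double-bonded to N4. Two bonds form, C3-C6 and H1-N4, and two break, C2-C3 and O1-H1. C2-O1 rises to a double bond and C6-N4 drops to a single bond. The reacting atoms O1, H1, N4, C6, C3 and C2 form a ring of six atoms at the transition state.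

The forecaster reasoned that the amino group on C2 would be the key helper. It expected that group to push electron density toward C3 as C2-C3 stretched and O1 lost its proton. C3 should then take on carbanion-like character and attack C6. The two methyl groups were thought to make C6 a less willing acceptor, while the forecaster judged N4 a good proton acceptor. The forecaster reasoned that a vinyl carbon would be much harder to carry through a cyclic array than a hydrogen, because a carbon of this kind should bridge two centres poorly. It argued that partial carbanion character on a vinyl carbon would get only limited stabilisation. The forecaster judged the barrier from those two difficulties.

For the saddle point, the forecaster expected C2-C3 to be stretched clearly beyond a normal single bond. It expected the proton transfer from O1 to N4 to lag, with O1-H1 lengthened only moderately. The forecaster reasoned that breaking and making would stand at a similar stage, and that the transition state should lie near the middle of the path.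

Now the calculation, and the convention comes with it: what follows is electronic energy at ωB97M-V/def2-TZVP on geometries from B3LYP-D3(BJ)/def2-SVP in the gas phase wherever nothing else is named, with each barrier counted from the separated molecules. Between the two sides of the step, the calculation gives a reaction energy of -17.8 kcal/mol in electronic energy between the separate, relaxed molecules of the two sides at ωB97M-V/def2-TZVP//B3LYP-D3(BJ)/def2-SVP in the gas phase. Frontier orbitals come next: the gap from the HOMO of partner A to the LUMO of partner B at B3LYP-D3(BJ)/def2-SVP, 6.7 eV, and the gap from the HOMO of partner B to the LUMO of partner A at B3LYP-D3(BJ)/def2-SVP, 6.8 eV, are about the same. In the split into distortion and interaction, the 109.8 kcal/mol of electronic energy to distort partner A, the 10.9 kcal/mol of electronic energy to distort partner B and the electronic interaction energy of -80.9 kcal/mol between them add up to the barrier of 39.8 kcal/mol in electronic energy above the separated molecules at B3LYP-D3(BJ)/def2-SVP in the gas phase. For the step as drawn, the reference value is a barrier in electronic energy above the separated molecules at ωB97M-V/def2-TZVP//B3LYP-D3(BJ)/def2-SVP in the gas phase that comes to 51.8 kcal/mol. The blind forecast of 33.0 kcal/mol for the barrier in electronic energy above the separated molecules at ωB97M-V/def2-TZVP//B3LYP-D3(BJ)/def2-SVP in the gas phase lies 18.8 kcal/mol under the calculated value.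

Now the geometry, with the breaking carbon-carbon bond in view. The path takes C2-C3 at 1.51 Å at the reactant end of the path to C2-C3 at 1.99 Å at the transition state. The forecast of 2.10 Å for C2-C3 is 0.11 Å longer than the calculated value and counts as a hit.

The hydroxyl bond goes from O1-H1 at 0.99 Å at the reactant end of the path to O1-H1 at 1.51 Å at the transition state. The forecast of 1.15 Å for O1-H1 is 0.36 Å shorter than the calculated value.

The new carbon-carbon bond is still open: the optimised structure has C3-C6 at 2.34 Å, against C3-C6 at 1.52 Å at the product end of the path. The new bond to hydrogen shows H1-N4 at 1.09 Å at the transition state, against H1-N4 at 1.02 Å at the product end of the path.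

A line on the terms from here on: the charges are IAO charges and the bond orders are of Wiberg's kind, in the IAO basis, at B3LYP-D3(BJ)/def2-SVP. Across the ring, the bond order of C3-C6 at the transition state, 0.27, is smaller than that of H1-N4, 0.69, and the bond order of C2-C3 at the transition state, 0.50, is larger than that of O1-H1, 0.20. The remaining ring bonds show C2-O1 with a bond order of 1.37 at the transition state and C6-N4 with a bond order of 1.48. Between the fragments, partner B has given up 0.22 e of charge at the transition state, and partner A has taken up 0.22 e of charge at the transition state.

For the forming pair, C3-C6 has covered 27% of the way to its product bond order at the transition state, and H1-N4 has covered 73% of the way to its product bond order. For the breaking pair, C2-C3 has covered 49% of the way to its product bond order, and O1-H1 has covered 76% of the way to its product bond order. The forecast that the proton transfer would lag does not hold: it runs ahead of the vinyl transfer. On timing, along the path O1-H1 and H1-N4 change together, and along the path H1-N4 changes before C3-C6. Along the path the bonds change in one stage. The whole-step measure is a synchronicity of 0.78 at the transition state. On average the four forming and breaking bonds stand at 56% of their change in bond order at the transition state. The blind forecast that the transition state would be central holds: this is a central transition state.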